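The structures come first: `C[C:2](=O)[CH2:7]/[C:6](C)=[CH:8]\C>>C[C:2](=O)[CH:8](C)[C:6](C)=[CH2:7]`. The forecaster reasoned that this would be a shift of the acetyl group across a three-carbon framework, with C2 letting go of C7 and attaching to C8. The forecaster pictured a single cyclic rearrangement of four atoms, with no extra reagent involved.

As drawn, C2 keeps its oxygen and its methyl group on both sides. C2-C8 forms and C7-C2 breaks. C7-C6 rises to a double bond and C6-C8 drops to a single bond. C7 begins as a methylene carbon joined to C2 and C6, and it ends as the methylene end of the new alkene. C6 and C8 each carry a methyl group. The alkene between C6 and C8 bears three carbon substituents, and the alkene between C6 and C7 bears two.

A thermal shift of this type over a simple three-carbon chain should be electronically unfavourable for a concerted closed-shell path. The forecaster pictured a stretched transition state with both the breaking and the forming bond long. The carbonyl group was thought to help a little, yet the barrier should stay well above those of ordinary pericyclic steps. The forecaster argued that the loss of one alkene substituent should leave the product somewhat less stable than the reactant. That difference would tilt the transition state slightly toward the product side. With both partial bonds long and of similar length, the geometry should still be balanced. The forecaster concluded that the transition state would be central. The forecaster expected C2-C8 to be a little longer than C7-C2 at that point because the methyl group on C8 would hinder approach.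

The optimised structures begin with the bond that breaks. The path starts from C7-C2 measuring 1.53 Å at the reactant end of the path, and its saddle point has C7-C2 measuring 2.11 Å at the transition state. The forecast of 2.20 Å for C7-C2 was 0.09 Å too long, which counts as a hit.

The forming bond is next. The path ends with C2-C8 measuring 1.54 Å at the product end of the path, and its saddle point has C2-C8 measuring 2.14 Å at the transition state. The forecast of 2.25 Å for C2-C8 was 0.11 Å too long, which counts as a hit. C2-C8 at the transition state, 2.14 Å, and C7-C2, 2.11 Å, are about the same.

The next question is the height of this saddle point above the reactant. Unless something else is named, an energy here is an electronic energy at M06-2X/def2-TZVP on geometries from B3LYP-D3(BJ)/def2-SVP in the gas phase, and a barrier is counted from the minimum at the reactant end of the path. For this rearrangement the calculation gives a barrier of 61.2 kcal/mol in electronic energy above the minimum at the reactant end of the path at M06-2X/def2-TZVP//B3LYP-D3(BJ)/def2-SVP in the gas phase. The blind forecast of 50.0 kcal/mol for the barrier in electronic energy above the minimum at the reactant end of the path at M06-2X/def2-TZVP//B3LYP-D3(BJ)/def2-SVP in the gas phase was 11.2 kcal/mol too low. The overall balance of the step is a 1.2 kcal/mol reaction energy in electronic energy between the minima at the two ends of the path at M06-2X/def2-TZVP//B3LYP-D3(BJ)/def2-SVP in the gas phase.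

What remains is the electronic picture of the saddle point and the distance each bond has travelled by then. Charges are IAO charges and bond orders are Wiberg bond orders in the IAO basis, at B3LYP-D3(BJ)/def2-SVP. The methylene carbon has -0.30 e on C7 at the reactant end of the path, then -0.38 e on C7 at the transition state. The methyl-bearing alkene end has -0.15 e on C8 at the reactant end of the path, then -0.20 e on C8 at the transition state. The carbonyl carbon has 0.39 e on C2 at the reactant end of the path, then 0.39 e on C2 at the transition state.

The acetyl carbon is bound to the chain at the saddle point by a bond order of 0.35 for C2-C8 and a bond order of 0.37 for C7-C2. Within the three-carbon chain the computed structure has a bond order of 1.26 for C7-C6 and a bond order of 1.25 for C6-C8. C2-C8 has covered 36% of the way to its product bond order, and C7-C2 has covered 63% of the way to its product bond order. C7-C2 is further along than C2-C8 at the transition state. As for the sequence, along the path C7-C2 changes before C2-C8. Along the path the bonds change in one stage. On average the two forming and breaking bonds stand at 49% of their change in bond order at the transition state. The blind forecast that the transition state would be central holds: the saddle point is central.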